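What sits on the reacting atoms can be read straight off the drawing: `COC(=O)[C:10]1=[C:9](c2ccc(Br)cc2)[N:2](C)[C:8](=[O:3])[C:1]1=[O:4]>>COC(=O)[C:10](/[C:9](c1ccc(Br)cc1)=[N:2]/C)=[C:1]=[O:4].[C-:8]#[O+:3]`. The reactant has a five-membered ring of N2, C8, C1, C10 and C9. N2 carries a methyl group, C9 a bromophenyl group and C10 a methyl ester group. C8 and C1 are neighbouring carbonyl carbons, with O3 on C8 and O4 on C1.

Two bonds must break, N2-C8 and C8-C1, so the ring opens and C8 leaves with O3 as carbon monoxide. In the fragment left behind, N2-C9 rises to a double bond, C10-C9 drops to a single bond and C1-C10 rises to a double bond, while in the carbon monoxide C8-O3 rises to a triple bond. The step drawn here, read from left to right, is a loss of carbon monoxide from a pyrrole-2,3-dione to an imidoylketene.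

What has to be known? How high is the saddle point on this path, how far apart are its two ends, and how much do those numbers differ from one level to the next? The reactant, the saddle point and the products were all optimised at B3LYP-D3(BJ)/def2-SVP, and every other level here is a single point on those structures. For everything below, energies are given in electronic energy at B3LYP-D3(BJ)/def2-SVP in the gas phase, unless something else is named, and a barrier is counted from the reactant at its lowest located minimum.

Begin with the level of the optimisation itself. The calculation finds a barrier in electronic energy above the reactant at its lowest located minimum at B3LYP-D3(BJ)/def2-SVP in the gas phase that comes to 45.7 kcal/mol. And the two ends of the path? They stand apart by a reaction energy of 39.9 kcal/mol in electronic energy between the separate, relaxed molecules of the two sides at B3LYP-D3(BJ)/def2-SVP in the gas phase.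

Next comes the level that leaves out the dispersion term, on the same structures. It yields a barrier in electronic energy above the reactant at its lowest located minimum at B3LYP/def2-SVP//B3LYP-D3(BJ)/def2-SVP in the gas phase that comes to 46.5 kcal/mol. Its figure for the two ends is a reaction energy of 35.9 kcal/mol in electronic energy between the separate, relaxed molecules of the two sides at B3LYP/def2-SVP//B3LYP-D3(BJ)/def2-SVP in the gas phase. What does that term itself contribute at the saddle point? At B3LYP-D3(BJ)/def2-SVP, in electronic energy, the D3(BJ) dispersion term moves the barrier, counted from the reactant at its lowest located minimum, by 0.8 kcal/mol, which counts as about the same.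

One level remains, with another functional and another basis set. Single points there give a barrier in electronic energy above the reactant at its lowest located minimum at PBE0-D3(BJ)/def2-TZVP//B3LYP-D3(BJ)/def2-SVP in the gas phase that comes to 48.5 kcal/mol. The two ends come out at a reaction energy of 40.5 kcal/mol in electronic energy between the separate, relaxed molecules of the two sides at PBE0-D3(BJ)/def2-TZVP//B3LYP-D3(BJ)/def2-SVP in the gas phase. Set against the level of the optimisation, how large is the step in the barrier? Going from B3LYP-D3(BJ)/def2-SVP to PBE0-D3(BJ)/def2-TZVP//B3LYP-D3(BJ)/def2-SVP, in electronic energy in the gas phase, raises the barrier, counted from the reactant at its lowest located minimum, by 2.8 kcal/mol. Outside that comparison, ωB97M-V/def2-TZVP, which benchmarks usually find more accurate, gives this step a barrier of 42.5 kcal/mol and a reaction energy of +28.8 kcal/mol on the same geometries.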